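`CC(C)(C)O[C:7]1=[CH:6][C@H:1](C)[N:2]=[N:9][CH2:5]1>>CC(C)(C)O[C:7](/[CH:6]=[CH:1]\C)=[CH2:5].[N:9]#[N:2]`

`C[C@@H:1]1[CH:6]=[C:7](C(=O)C(F)(F)F)[CH2:5][N:9]=[N:2]1>>C/[CH:1]=[CH:6]\[C:7](C(=O)C(F)(F)F)=[CH2:5].[N:9]#[N:2]`

Each of the two reactions drawn here, read from left to right, is a retro-Diels-Alder loss of dinitrogen from a 3,6-dihydropyridazine to a diene.

Same in both: the six-membered ring, read around as C1, N2, N9, C5, C7, C6, with a double bond between N2 and N9 and another between C6 and C7. C1 carries a methyl group and one hydrogen, C5 is a ring methylene, C6 has one hydrogen. Two bonds break, C1-N2 and C5-N9, the same two in the tert-butoxy member and the trifluoroacetyl member. No new bond appears between atoms that were apart. The rest is a reshuffling of bond orders: C1-C6 rises to a double bond, C7-C5 rises to a double bond, C6-C7 drops to a single bond, N9-N2 rises to a triple bond. The one change is the group on C7: the tert-butoxy member has a tert-butoxy group there, joined through oxygen, and the trifluoroacetyl member has a trifluoroacetyl group, joined through its carbonyl carbon. Neither breaking bond sits on C7; it is directly bonded to C5, one end of C5-N9, and C6 stands between it and C1. Products: N9 and N2 leave as dinitrogen, and the diene runs from the methylene end C5 through C7 and C6 to C1, with the methyl group on C1 and the varied group still on C7.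

Each structure is the one optimised at B3LYP-D3(BJ)/def2-SVP, whatever the level of its energy; which barrier is the lower is said only for gaps over 1.0 kcal/mol; either member's barrier starts from the reactant at its lowest located minimum; the barriers are given in electronic energy, in the gas phase.

At B3LYP-D3(BJ)/def2-SVP, the tert-butoxy member has a barrier of 13.6 kcal/mol and the trifluoroacetyl member one of 12.0 kcal/mol: the trifluoroacetyl member has the lower barrier, by 1.6 kcal/mol.

The tert-butoxy member's barrier stands at 11.7 kcal/mol and the trifluoroacetyl member's at 10.7 kcal/mol at B3LYP-D3(BJ)/def2-TZVP: the two lie 1.0 kcal/mol apart, too close to call.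

Between B3LYP-D3(BJ)/def2-SVP and B3LYP-D3(BJ)/def2-TZVP the two barriers move by -1.9 kcal/mol (the tert-butoxy member) and -1.3 kcal/mol (the trifluoroacetyl member); the gap between the two, counted as the trifluoroacetyl member's barrier less the tert-butoxy member's, changes from -1.6 kcal/mol to -1.0 kcal/mol, by 0.6 kcal/mol.

Across 315 counted pairs of 253 reactions in this class, a single barrier moves by a median of 1.6 kcal/mol, the gap of a pair by a median of 0.3 kcal/mol, signs left aside; eight of ten gaps stay within 0.7 kcal/mol; the order that is called at B3LYP-D3(BJ)/def2-SVP, in 144 pairs, stands at B3LYP-D3(BJ)/def2-TZVP in 123, is turned round in none and is too close to call in 21; this pair is among those counted.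

When a further pair of the class is taken up, the gap at B3LYP-D3(BJ)/def2-SVP stands for the gap at B3LYP-D3(BJ)/def2-TZVP, give or take 0.7 kcal/mol in eight cases of ten; against a gap's 0.3 kcal/mol, a barrier's own median move is 1.6 kcal/mol: twice as much or more; these numbers leave aside how near either level comes to the truth.

The gap of this pair moves by 0.6 kcal/mol, which lies within the 0.7 kcal/mol that covers eight cases of ten; the trifluoroacetyl member has the lower barrier at B3LYP-D3(BJ)/def2-SVP; at B3LYP-D3(BJ)/def2-TZVP the two are too close to call.

How often such an estimate holds was counted on some computed cases of the class; for further cases it may hold less often.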